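`CC(C)(c1ccc(Br)cc1)[C:6]#[CH:5].C[B:7](Cl)[Cl:1]`

Two bonds have to form, C6-B7 and C5-Cl1, and one has to break, B7-Cl1, in the step `CC(C)(c1ccc(Br)cc1)[C:6]#[CH:5].C[B:7](Cl)[Cl:1]>>CC(C)(c1ccc(Br)cc1)/[C:6](=[CH:5]/[Cl:1])[B:7](C)Cl`. As drawn, from left to right, this step is a haloboration of an alkyne, boron and the halogen adding to one side over four centres. C5 is the terminal alkyne carbon and carries the hydrogen. C6 is the internal alkyne carbon, joined to a quaternary carbon that holds two methyl groups and a para-bromophenyl ring. B7 carries a methyl group and two chlorines. Cl1 is the chlorine that passes to C5, and the other one stays on B7. On the right of the drawing, C6 holds B7 and the quaternary carbon, C5 holds Cl1 and its hydrogen, and B7 keeps its methyl group and its other chlorine. C6-C5 is drawn as a triple bond on the left and as a double bond on the right. Boron ends up on the internal carbon and chlorine on the terminal carbon.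

What follows is electronic energy at B3LYP-D3(BJ)/def2-SVP in the gas phase, with each barrier counted from the complex of the two partners, wherever nothing else is named. The bond orders are of Wiberg's kind, in the IAO basis. The atoms to watch are C6, B7, C5 and Cl1, and the distances between them are those of C6-B7, C5-Cl1 and B7-Cl1. 1% into the stretch of the path in which the bonds change, the electronic energy at B3LYP-D3(BJ)/def2-SVP in the gas phase stands at 9.8 kcal/mol above the complex of the two partners; C6-B7 is 2.59 Å long (bond order 0.08), C5-Cl1 is 2.89 Å long (0.01), B7-Cl1 is 1.79 Å long (1.11).

Where does the transition state lie? The transition state comes at 41% of the stretch of the path in which the bonds change. The three forming and breaking bonds have made 40% of their change in bond order at the transition state, on average: by that measure (under 40% early, over 60% late) it is central; where it lies on the way, in per cent of the stretch, is another measure. How high does the path climb to that transition state? The climb comes out as a 23.7 kcal/mol barrier at B3LYP-D3(BJ)/def2-SVP in the gas phase, in electronic energy, above the complex of the two partners. Beside it stands a 25.3 kcal/mol barrier at ωB97M-V/def2-TZVP//B3LYP-D3(BJ)/def2-SVP in the gas phase, in electronic energy, above the complex of the two partners.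

Which of the two forming bonds, C6-B7 or C5-Cl1, has come further at the transition state? At the transition state, C5-Cl1 is less advanced than C6-B7. And how does C6-B7 stand against the breaking bond B7-Cl1 there? At the transition state, C6-B7 is further along than B7-Cl1.

Do the bonds change together or one after the other? Along the path C6-B7 changes before C5-Cl1. Along the path C5-Cl1 and B7-Cl1 change together, and along the path the bonds change in one stage. How far along the stretch is each of these bonds half changed? C6-B7 is half changed at 34% of the stretch of the path in which the bonds change; C5-Cl1 is half changed at 52% of that stretch; B7-Cl1 is half changed at 54% of that stretch.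

The atom to look at now is Cl1, bonded to B7 on the left of the drawing and to C5 on the right. 49% into the stretch of the path in which the bonds change, the electronic energy at B3LYP-D3(BJ)/def2-SVP in the gas phase stands at 22.4 kcal/mol above the complex of the two partners; C6-B7 is 1.66 Å long (bond order 0.73), C5-Cl1 is 2.31 Å long (0.43), B7-Cl1 is 2.04 Å long (0.68). At 49% of that stretch the path is not yet at its end: the energy there lies 31.6 kcal/mol above the minimum at the product end of the path. Over the whole path the calculation finds a -9.2 kcal/mol reaction energy at B3LYP-D3(BJ)/def2-SVP in the gas phase, in electronic energy, between the minima at the two ends of the path.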